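A discussion of this case begins with what the forecaster could see: the drawn structures, the bonds that change, the level and the medium. It could see no number from the calculation, whether an energy, a distance or a bond order.

The step as drawn is `CO[c:6]1o[cH:4][cH:9][cH:7]1.c1coc(C[CH:5]=[O:8])c1>>CO[C@@:6]12O[C@@H:4]([CH:9]=[CH:7]1)[C@@H:5](Cc1ccco1)[O:8]2`.

The step drawn here, read from left to right, is a hetero-Diels-Alder reaction of a diene with a heterodienophile.

Partner A is `CO[c:6]1[cH:7][cH:9][cH:4]o1`, which bears C4, C6, C7 and C9, and partner B is `[O:8]=[CH:5]Cc1ccco1`, which bears C5 and O8.

Partner A is a five-membered ring of one oxygen and the four carbons C4, C9, C7 and C6, and a methoxy group stands on C6. As drawn in the Kekulé form, the ring has C4-C9 and C7-C6 as its double bonds, with C9-C7 as the single bond between them. In partner B, C5 is the aldehyde carbon, double-bonded to O8, and it carries a methylene group that leads to a second five-membered ring with one oxygen. Two bonds form, C4-C5 and C6-O8. C5-O8 drops to a single bond, C4-C9 and C7-C6 each drop to a single bond, and C9-C7 rises to a double bond. In the product, C4 and C6 are bridgeheads joined by three bridges: the ring oxygen of partner A, the pair C9 and C7, and the pair C5 and O8. C6 then bears three oxygens, namely the methoxy oxygen, the ring oxygen and O8.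

The forecaster reasoned that partner A would have to surrender part of the special electronic character of its ring. It reasoned that partner B would bring no activating group to the aldehyde. The forecaster expected a free-energy barrier raised further by the cost of bringing two molecules together. For the geometry, the forecaster reasoned that the methoxy group on C6 would push electron density into the ring and would make C4 the more nucleophilic end. It expected C4-C5 to form ahead of C6-O8, and it expected C6-O8 to remain long at the transition state. The forecaster concluded that the transition state would be early, with one bond advanced and the other only at its start.

These expectations can now be set against the calculation, beginning with the energies. Throughout, unless the sentence names something else, read every energy as free energy (harmonic, 1 atm) at PBE0-D3(BJ)/def2-TZVP on geometries from B3LYP-D3(BJ)/def2-SVP in the gas phase and every barrier as measured from the separated molecules. For the climb to the transition state, the calculation arrives at a barrier of 25.3 kcal/mol at PBE0-D3(BJ)/def2-TZVP//B3LYP-D3(BJ)/def2-SVP in the gas phase, in free energy (harmonic, 1 atm), above the separated molecules. The blind forecast of 32.0 kcal/mol for the barrier in free energy (harmonic, 1 atm) above the separated molecules at PBE0-D3(BJ)/def2-TZVP//B3LYP-D3(BJ)/def2-SVP in the gas phase proved 6.7 kcal/mol too high. For the step as a whole, the calculation has a reaction energy of 9.7 kcal/mol at PBE0-D3(BJ)/def2-TZVP//B3LYP-D3(BJ)/def2-SVP in the gas phase, in free energy (harmonic, 1 atm), between the separate, relaxed molecules of the two sides. On the orbitals of the separated partners, the gap from the HOMO of partner B to the LUMO of partner A at B3LYP-D3(BJ)/def2-SVP, 7.1 eV, is larger than the gap from the HOMO of partner A to the LUMO of partner B at B3LYP-D3(BJ)/def2-SVP, 4.6 eV.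

The geometry of the saddle point comes next. The optimised structure has C4-C5 at 1.81 Å at the transition state. The forecast of 2.10 Å for C4-C5 proved 0.29 Å too long. The carbon-oxygen bond appears in the same structure with C6-O8 at 2.15 Å. The forecast of 2.60 Å for C6-O8 proved 0.45 Å too long. The path ends with C4-C5 at 1.57 Å at the product end of the path and C6-O8 at 1.47 Å.

Electronic measures give a second view of the same point on the path. By bond order is meant the Wiberg bond order in the IAO basis, by charge the IAO charge, at B3LYP-D3(BJ)/def2-SVP. The path has a single stage, and along the path C4-C5 changes before C6-O8. The two new bonds show a C4-C5 bond order of 0.63 at the transition state and a C6-O8 bond order of 0.24. The ring of partner A shows a C9-C7 bond order of 1.63, a C4-C9 bond order of 1.17 and a C7-C6 bond order of 1.19. In the carbonyl of partner B, the calculation finds a C5-O8 bond order of 1.34. Between the molecules, partner A has given up 0.38 e of charge at the transition state, and partner B has taken up 0.38 e of charge at the transition state. The carbonyl oxygen carries -0.39 e on O8 at the reactant end of the path and -0.56 e on O8 at the transition state.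

How far along the path does the saddle point stand? For the forming bonds, C4-C5 has made 66% of its change in bond order, and C6-O8 has made 28% of its change in bond order. The two forming bonds have made 47% of their change in bond order on average, with a synchronicity of 0.59 at the transition state. The blind forecast that the transition state would be early does not hold: the transition state is central.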